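Bonds to keep straight in `CC[C@@:3]1(c2ccc([N+](=O)[O-])cc2)[CH2:6][C:7](=O)[O:1]1>>CC[C:3](c1ccc([N+](=O)[O-])cc1)=[O:1].O=[C:7]=[CH2:6]`: C6-C3 breaks, O1-C7 breaks, C6-C7 rises to a double bond, and C3-O1 rises to a double bond. No new bond joins atoms that were apart on the left.

The step drawn here, read from left to right, is a [2+2] cycloreversion of a beta-lactone to a ketene and a carbonyl compound.

The reactant `CC[C@@:3]1(c2ccc([N+](=O)[O-])cc2)[CH2:6][C:7](=O)[O:1]1` is one neutral molecule built around a four-membered ring, and the ring runs C3, C6, C7, O1 and back to C3. C3 has four different neighbours: O1 and C6 in the ring, an ethyl group, and a phenyl ring that carries a nitro group para to C3. C3 is a stereocentre as drawn. The nitro group has a positive formal charge on nitrogen and a negative one on one of its oxygens. C6 is a methylene carbon between C3 and C7. C7 is the carbonyl carbon of the lactone: it has a double bond to an oxygen outside the ring and single bonds to C6 and O1. O1 is the ring oxygen, the link between C7 and C3.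

The two bonds that break, C6-C3 and O1-C7, share no atom. The ring therefore comes apart into two units of two atoms each, C3 with O1 and C6 with C7. None of the four bond changes touches the ethyl group, the phenyl ring or the nitro group.

New on the right are two molecules. In `CC[C:3](=[O:1])c1ccc([N+](=O)[O-])cc1`, C3 is a ketone carbon with O1 as its carbonyl oxygen, and it is no longer a stereocentre. In `[CH2:6]=[C:7]=O`, C7 has double bonds to both C6 and its own oxygen, and C6 is a terminal methylene.

B3LYP-D3(BJ)/def2-SVP for energies, geometries and harmonic frequencies alike, an ideal gas at 298.15 K and 1 atm; in this class one molecule passes through the saddle point, and barriers count from the reactant at its lowest located minimum.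

The Gibbs free energy of activation is the electronic barrier plus the changes in zero-point energy and thermal enthalpy, plus the entropy term, which is minus the temperature times the change in entropy.

This reaction's barrier: 48.8 kcal/mol in electronic energy, 45.7 kcal/mol in free energy; the correction is -3.1 kcal/mol.

One molecule keeps its translation and nearly all its rotation: the entropy term alone comes to -0.8 kcal/mol.

In the 166 reactions counted for this class the median correction is -3.4 kcal/mol, four in five from -4.2 kcal/mol to -2.7 kcal/mol; here it lies inside that range.

Taking 3.4 kcal/mol off the electronic barrier of each of these reactions gave the one in free energy to within 0.8 kcal/mol in at least four cases in five: the margin to keep.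

48.8 kcal/mol less 3.4 kcal/mol leaves 45.4 kcal/mol; computed: 45.7 kcal/mol; the gap, 0.3 kcal/mol, lies inside the margin.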